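`Fc1ccccc1[C:2]([CH:9]=[C:4]=[O:8])=[O:6].[CH2:1]=[O:5]`

A benzene ring sits on C2, with a fluorine ortho to the point of attachment. C2 also carries O6 as a carbonyl oxygen and is joined to C9, a carbon with one hydrogen. C9 is joined in turn to C4, the ketene carbon, which ends in O8. The partner is formaldehyde, with its carbon C1 and its oxygen O5. As drawn, the reaction is `Fc1ccccc1[C:2]([CH:9]=[C:4]=[O:8])=[O:6].[CH2:1]=[O:5]>>Fc1ccccc1[C:2]1=[CH:9][C:4](=[O:8])[O:5][CH2:1][O:6]1`.

As drawn, from left to right, this step is a [4+2] cycloaddition of an alpha-oxoketene with a carbonyl compound to a 1,3-dioxin-4-one.

Two bonds form, O6-C1 and C4-O5. In the drawing, C2-C9 rises to a double bond, O6-C2 drops to a single bond, C9-C4 drops to a single bond and C1-O5 drops to a single bond. The drawn product holds a six-membered ring.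

What would one expect from these structures alone? The forecaster reasoned that C4 would be strongly electrophilic because of the adjacent carbonyl at C2. It expected O5 to attack C4 with a lone pair as the first event. Electrons should then flow toward O6, and O6 should close onto C1 in a second phase. The forecaster concluded that C4-O5 would change before O6-C1 and that the path would run in two stages. The forecaster judged that the barrier should be low. The transition state should come early.

The level is B3LYP-D3(BJ)/def2-SVP in the gas phase and the energies are given in electronic energy, unless something else is named; a barrier is counted from the complex of the two partners. Bond orders are Wiberg bond orders in the IAO basis.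

Where do the atoms O6, C1, C4 and O5 stand near the start of the stretch? At 2% of the stretch of the path in which the bonds change the electronic energy at B3LYP-D3(BJ)/def2-SVP in the gas phase is 4.2 kcal/mol above the complex of the two partners, with O6-C1 at 2.36 Å (bond order 0.09), C4-O5 at 2.47 Å (0.05).

Where does the transition state lie? The transition state lies at 33% of the stretch of the path in which the bonds change. The blind forecast that the transition state would be early holds: the two forming bonds have made 17% of their change in bond order at the transition state, on average: by that measure (under 40% early, over 60% late) it is early; where it lies on the way, in per cent of the stretch, is another measure.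

How high does it stand? The calculation gives a barrier in electronic energy above the complex of the two partners at ωB97M-V/def2-TZVP//B3LYP-D3(BJ)/def2-SVP in the gas phase that comes to 9.1 kcal/mol. Beside it stands a barrier in electronic energy above the complex of the two partners at B3LYP-D3(BJ)/def2-SVP in the gas phase that comes to 5.5 kcal/mol. The blind forecast of 11.0 kcal/mol for the barrier in electronic energy above the complex of the two partners at B3LYP-D3(BJ)/def2-SVP in the gas phase came out 5.5 kcal/mol too high.

Do C4-O5 and O6-C1 change together or one after the other? C4-O5 is half changed at 63% of the stretch of the path in which the bonds change, and O6-C1 is half changed at 65% of that stretch. The blind forecast that C4-O5 would change before O6-C1 along the path stays open: the calculation does not settle it.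

In how many stages does the path run? The forecast that the path would run in two stages does not hold: the path runs in one stage.

And where do O6-C1 and C4-O5 stand near the close of the stretch? At 98% of the stretch of the path in which the bonds change the electronic energy at B3LYP-D3(BJ)/def2-SVP in the gas phase is 22.9 kcal/mol below the complex of the two partners, with O6-C1 at 1.47 Å (bond order 0.88), C4-O5 at 1.42 Å (0.91).

At 98% of that stretch the path is not yet at its end: the energy there lies 6.5 kcal/mol above the minimum at the product end of the path. The step comes with a reaction energy in electronic energy between the minima at the two ends of the path at B3LYP-D3(BJ)/def2-SVP in the gas phase that comes to -29.4 kcal/mol.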